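The forecaster pictured a vinyl carbon handed over from one terminus of a three-atom unit to the other. It reasoned that the four reacting atoms would close a small ring at the transition state. Before anything can be weighed, what do the drawn structures themselves say? The reactant is `C=[CH:4][O:1]/[N:6]=[N:7]/N` and the product is `C=[CH:4][N:7](N)[N:6]=[O:1]`. C4-O1 breaks and C4-N7 forms. N6 sits between O1 and N7 on both sides, so C4, O1, N6 and N7 make a ring of four atoms at the saddle point. In the product O1 is drawn doubly bonded to N6, N6-N7 has dropped from a double to a single bond, and N7 carries both C4 and the amino group.

What would such a ring cost? The forecaster reasoned that a shift through so small a ring should be expensive, since the new bond would have to be built while the old one was still largely in place. It thought that lone pairs on the three heteroatoms of the ring could ease the electron flow, and that the vinyl group could lend its own pi system. It argued that the amino group would make N7 a better partner for the incoming carbon. The forecaster expected the product to be the more stable side by a clear margin. The forecaster concluded that the barrier should be eased accordingly and that the transition state should be central. It guessed that both bonds to C4 would be stretched, with the forming one expected to be the longer of the two.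

Which distances does the saddle point have? The calculation gives C4-N7 at 1.85 Å and C4-O1 at 1.85 Å at the transition state. How far has each bond changed there? A convention is needed for that: by bond order is meant the Wiberg bond order in the IAO basis, by charge the IAO charge, at B3LYP-D3(BJ)/def2-SVP on the data set's geometries. The calculation gives a bond order of 0.50 for C4-N7 at the transition state and a bond order of 0.48 for C4-O1. On each bond's share: C4-N7 has made 46% of its change in bond order, and C4-O1 has made 53% of its change in bond order. For the two ring bonds that stay in place the calculation gives a bond order of 1.29 for O1-N6 and a bond order of 1.61 for N6-N7. As a single figure for the four-atom ring it gives a synchronicity of 0.93 at the transition state.

How high is the saddle point? An energy needs its convention too: unless something else is named, an energy here is an electronic energy at B3LYP-D3/TZVP in the gas phase, and a barrier is counted from the reactant as the data set optimised it on its own. The energies are the RGD1 data set's own, at B3LYP-D3/TZVP; the set assigned the saddle point to this reaction with a trained classifier and reports no path followed from it at a DFT level; bond orders and charges are ours, at B3LYP-D3(BJ)/def2-SVP on the data set's geometries. The calculation gives a 51.0 kcal/mol barrier in electronic energy at B3LYP-D3/TZVP in the gas phase (above the reactant as the data set optimised it on its own). What separates the two sides? The calculation gives a reaction energy of -3.7 kcal/mol in electronic energy at B3LYP-D3/TZVP in the gas phase (between the molecules of the two sides, each as the data set optimised it on its own). For the way back it gives a reverse barrier of 54.8 kcal/mol in electronic energy at B3LYP-D3/TZVP in the gas phase (above the product as the data set optimised it on its own).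

Now the guesses, one at a time. On the height: the blind forecast of 32.0 kcal/mol for the barrier in electronic energy at B3LYP-D3/TZVP in the gas phase (above the reactant as the data set optimised it on its own) came out 19.0 kcal/mol too low. On the place of the saddle point between the two sides: the blind forecast that the transition state would be central holds: the transition state is central. On the forming bond: the blind forecast of 2.05 Å for C4-N7 at the transition state came out 0.20 Å too long. On the breaking bond: the forecast of 1.95 Å for C4-O1 came out 0.10 Å too long, which counts as a hit.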